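A: Read the drawing: `O(C)c1c(C)cc([c:3]([O-:7])c1C(=O)NC[C@H]1N(CCC1)CC)Br.[CH3:4][Br:6]>>C1CC[C@@H](CNC(=O)c2[c:3]([O:7][CH3:4])c(cc(c2OC)C)Br)N1CC.[Br-:6]`. In the substrate, O7 bears the negative charge and sits on ring carbon C3. One ring neighbour of C3 carries the amide group and the other carries a bromine. C4 is the methyl carbon of the bromomethane, bonded to Br6.

B: Which bonds change?

A: O7-C4 forms and C4-Br6 breaks. The formal negative charge stands on O7 in the reactants and on the bromide in the products.

B: What class of step is that?

A: As drawn, the step is a displacement of halide from an alkyl halide by an aryloxide.

B: How high is its saddle point? And which kind of energy, and which zero, belong to a number called the barrier?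

A: For the numbers, the measure is gas-phase electronic energy, from the separate molecules, unless said otherwise. Both energies and geometries were taken from a neural network potential named OrbMol v2. The calculation arrives at a barrier that comes to 4.9 kcal/mol above the separated molecules, in electronic energy. The path started from one starting conformer.

B: Where does the barrier stand in free energy, and how are the low modes handled?

A: After Grimme, each vibration's entropy lies between that of a harmonic oscillator and that of a free rotor, nearer the rotor the softer the vibration, while zero-point energy and enthalpy stay harmonic. Free energy (low modes after Grimme, at 298 K and 1 atm) in place of electronic energy raises the barrier counted from the separated molecules by 13.6 kcal/mol. The free-energy figure comes to a barrier that comes to 18.5 kcal/mol above the separated molecules, in free energy.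

B: Two partners are involved here. From where else can the count run?

A: The second figure in electronic energy is a barrier that comes to 15.6 kcal/mol above the complex of both partners, in electronic energy. Counting from the partners' complex instead of the separate molecules puts 10.7 kcal/mol on the electronic barrier. Beside it, in free energy, stands a barrier that comes to 17.2 kcal/mol above the two partners' complex, in free energy. The potential approximates ωB97M-V with def2-TZVPD.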